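Question: for the fragmentation `[H]/N=[C:1](/C)[NH:7][C:2](=O)[OH:4]>>[H]/N=[C:1](/C)[OH:4].O=[C:2]=[NH:7]`, how high is the barrier, and what does the transition state look like?

A forecaster who sees only the drawn structures has the connectivity and nothing else; energies, distances and bond orders lie out of sight. The reactant `[H]/N=[C:1](/C)[NH:7][C:2](=O)[OH:4]` carries a carbamic acid group on N7, and N7 is in turn bonded to the imine carbon C1, which also bears a methyl group. The products are `[H]/N=[C:1](/C)[OH:4]` and `[NH:7]=[C:2]=O`. To get from one side to the other, the hydroxyl oxygen O4 has to change its carbon. C1-O4 forms. N7-C1 breaks, and C2-O4 breaks. The reacting atoms C1, N7, C2 and O4 make up a ring of four atoms at the transition state. No proton moves between heavy atoms in the drawn reaction.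

The forecaster reasoned that a shift of a heteroatom between two carbons through so small a ring would be costly. It reasoned that the oxygen would have to come in at an awkward angle to the double bond on C1, and that the ring angles would be unfavourable. The forecaster thought that some features would soften the cost. C1 was thought to be a good place for the oxygen to attack, and N7 was expected to be a good leaving atom as part of the developing cumulated system. The forecaster argued that no proton relay could help, and that all bond changes would have to take place in a single geometry. From this balance the forecaster inferred its value for the barrier.

On geometry, the forecaster expected C2-O4 to be stretched only a little, since it judged cleavage at an acid-type carbon to be reluctant. The forecaster pictured the new contact C1-O4 as still long at the saddle point. The forecaster judged that the transition state would be central.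

Now the computed geometry, starting with the bond to be made. The optimised saddle point has C1-O4 measuring 1.74 Å at the transition state, against C1-O4 measuring 1.35 Å at the product end of the path. For this distance, the blind forecast of 1.95 Å for C1-O4 at the transition state is 0.21 Å longer than the calculated value. The next bond is the one that ties O4 to its old carbon. The path starts with C2-O4 measuring 1.35 Å at the reactant end of the path, and the saddle point has C2-O4 measuring 1.61 Å at the transition state. The forecast of 1.65 Å for C2-O4 is 0.04 Å longer than the calculated value and counts as a hit. The third side of the ring is the bond from nitrogen to the imine carbon. The calculation finds N7-C1 measuring 1.41 Å at the reactant end of the path and N7-C1 measuring 2.03 Å at the transition state.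

How far has each bond come? A word on definitions: by bond order is meant the Wiberg bond order in the IAO basis, by charge the IAO charge, at B3LYP-D3(BJ)/def2-SVP. Counted in this way, C1-O4 has made 46% of its change in bond order at the transition state, and C2-O4 has made 43% of its change in bond order. For the nitrogen side, N7-C1 has made 70% of its change in bond order. The fourth side of the ring shows a bond order of 1.51 for N7-C2. Across the ring, the three forming and breaking bonds have made 53% of their change in bond order on average, and the structure has a synchronicity of 0.84 at the transition state. Along the whole way the path runs in one stage. As to where the saddle point sits, the blind forecast that the transition state would be central holds: the transition state is central.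

The charges tell where electron density goes. On the departing nitrogen the analysis puts a charge of -0.33 e on N7 at the reactant end of the path and a charge of -0.54 e on N7 at the transition state. The imine carbon carries a charge of 0.27 e on C1 at the reactant end of the path and a charge of 0.39 e on C1 at the transition state.

What remains is the energy. By convention, energies are given in electronic energy at M06-2X/def2-TZVP//B3LYP-D3(BJ)/def2-SVP in the gas phase, unless something else is named, and a barrier is counted from the minimum at the reactant end of the path. The two ends of the path are separated by a reaction energy of 14.9 kcal/mol in electronic energy between the minima at the two ends of the path at M06-2X/def2-TZVP//B3LYP-D3(BJ)/def2-SVP in the gas phase. The climb to the four-membered saddle point comes out as a barrier of 71.3 kcal/mol in electronic energy above the minimum at the reactant end of the path at M06-2X/def2-TZVP//B3LYP-D3(BJ)/def2-SVP in the gas phase. On the height, the blind forecast of 39.0 kcal/mol for the barrier in electronic energy above the minimum at the reactant end of the path at M06-2X/def2-TZVP//B3LYP-D3(BJ)/def2-SVP in the gas phase lies 32.3 kcal/mol under the calculated value.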